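`C[BH-:4](C)[N+:8](C(F)F)=[C:7](C)C>>C[B:4](C)[N:8](C(F)F)[CH:7](C)C`

`C[BH-:4](C)[N+:8](C1OCCO1)=[C:7](C)C>>C[B:4](C)[N:8](C1OCCO1)[CH:7](C)C`

Read from left to right, both reactions drawn here are of one class: each is a hydride shift from boron to carbon in the Lewis adduct of a borane and an imine.

The frame is the same in the difluoromethyl member and the 1,3-dioxolan-2-yl member. A boron atom, B4, carries two methyl groups and a hydrogen, H4, and is joined to the nitrogen N8. N8 is double-bonded to C7, a carbon with two methyl groups of its own. As drawn, B4 has a formal negative charge and N8 a formal positive charge. The chemistry on these atoms is the same in both members: the H4-C7 bond forms and the B4-H4 bond breaks, which moves H4 from boron to carbon. The C7-N8 bond drops to a single bond. The B4-N8 bond is drawn single on both sides.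

The one group that changes sits directly on N8, an atom of the C7-N8 bond, and is one bond away from B4 and C7. In the difluoromethyl member, N8 holds a carbon bearing two fluorines and a hydrogen. In the 1,3-dioxolan-2-yl member, N8 holds the carbon between the two oxygens of a five-membered ring. Each product is neutral as drawn: B4 has three bonds, to two methyl groups and N8, and C7 is now the central carbon of an isopropyl group on N8.

Both levels are asked on one set of geometries, optimised at B3LYP-D3(BJ)/def2-SVP; the zero of both barriers is the reactant at its lowest located minimum; no lower barrier is named where the two lie within 1.0 kcal/mol; the numbers compared are electronic energies in the gas phase.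

At B3LYP-D3(BJ)/def2-SVP, the difluoromethyl member has a barrier of 20.7 kcal/mol and the 1,3-dioxolan-2-yl member one of 18.9 kcal/mol, a gap of 1.8 kcal/mol with the 1,3-dioxolan-2-yl member as the lower.

At ωB97M-V/def2-TZVP one finds a barrier of 21.4 kcal/mol for the difluoromethyl member and of 18.4 kcal/mol for the 1,3-dioxolan-2-yl member: the two lie 3.0 kcal/mol apart, and the 1,3-dioxolan-2-yl member has the lower barrier.

With the change of level the difluoromethyl member's barrier moves by +0.7 kcal/mol and the 1,3-dioxolan-2-yl member's by -0.5 kcal/mol: the gap (the 1,3-dioxolan-2-yl member's barrier less the difluoromethyl member's) goes from -1.8 kcal/mol to -3.0 kcal/mol and so moves by 1.2 kcal/mol.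

Over 115 counted pairs, made of 80 reactions of this class, the median size of a barrier's move is 0.7 kcal/mol, that of a gap's move 0.8 kcal/mol; 1.5 kcal/mol or less holds for eight of ten gaps; of the 75 pairs whose gap is called at B3LYP-D3(BJ)/def2-SVP, the order is kept at ωB97M-V/def2-TZVP by 65, turned round by none and too close to call for 10; the count holds this pair too.

As for a further pair of this class, the estimate of the gap at ωB97M-V/def2-TZVP is the gap at B3LYP-D3(BJ)/def2-SVP, to within 1.5 kcal/mol in eight cases of ten; a barrier by itself moves by 0.7 kcal/mol in the median, no further than a gap (0.8 kcal/mol); what is counted is how the change of level carries through a pair, not the error of either level.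

Here the gap moves by 1.2 kcal/mol and so lies within the 1.5 kcal/mol that eight of ten keep; and the order stands: the lower barrier is the 1,3-dioxolan-2-yl member's at B3LYP-D3(BJ)/def2-SVP and at ωB97M-V/def2-TZVP.

How often such an estimate holds was counted on some computed cases of the class; for further cases it may hold less often.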